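`c1ccc(NC(c2nn(c[c:5]2[NH:7][C:6]([c:3]2c(cc(Cl)c[cH:4]2)Cl)=[O:1])CC)=O)cc1`

We begin at C6-N7, the bond from the carbonyl carbon to the amide nitrogen, and we draw the whole molecule around it: `c1ccc(NC(c2nn(c[c:5]2[NH:7][C:6]([c:3]2c(cc(Cl)c[cH:4]2)Cl)=[O:1])CC)=O)cc1`. The motion is a turn around the bond from carbon to nitrogen in an N-aryl amide. On the C6 side hangs the dichlorophenyl ring, joined through C3; on the N7 side sits the pyrazole ring, joined through C5, with an ethyl group on a ring nitrogen and a phenyl carboxamide on the ring carbon beside C5. The neural network potential OrbMol v2 produced the energies and geometries.

The forecast was made with the kind of step, the drawing and a short note on the start in hand, and no number. It took the start for the less favoured amide form, with H7 beside O1, and the end for the normal one, and it called the step downhill. It reasoned that at the start the pyrazole ring was pushed towards the dichlorophenyl ring, already turned out of the amide plane by its ortho chlorine, while at the end the pyrazole lay beside O1, its ring hydrogen in weak contact with O1, and H7 pointed cleanly at the carbonyl oxygen of the neighbouring carboxamide in a hydrogen-bonded ring. Counting the barrier from the higher-energy form, it placed it under the usual amide rotation barrier. It weighed the heteroaryl group on N7, which it took to be electron-poor (probably wrongly, as the pyrazole is a π-rich ring joined through its most electron-rich carbon) and to compete for the nitrogen lone pair, against the turned aryl ring, which gave the carbonyl little conjugation, and it let the two partly offset. It then took a full barrier for the way back and subtracted the downhill energy. For the saddle point it pictured the nitrogen lone pair leaving the carbonyl and the nitrogen pyramidalising, with C6-N7 stretching.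

Now we walk the computed path. At the outset H7 stands on the side of O1, and at the finish C5 does. The torsion angle O1-C6-N7-H7 passes from about 10° at the outset to 55° at the top and to about 180° at the finish, and the torsion O1-C6-N7-C5 moves from about 180° at the outset to -69° at the top and to about -5° at the finish. At the top H7 and C5 straddle the carbonyl plane and lean toward O1. What does the bond itself do on the way? C6-N7 is 1.36 Å at the outset, 1.43 Å at the top and 1.35 Å at the finish. The total of the bond angles around N7 moves from 359° through about 335° at the top to 360°, and C6-C3 keeps the value 1.50 Å from start to end. The group joined through C5-N7 turns as well, and the group joined through C6-C3 turns as well. The twist about C6-C3 (zero when flat) goes from about 70° at the outset to about 25° at the top and to about 40° at the finish.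

The scale is gas-phase electronic energy, from the first minimum, save where noted. We find a saddle point 16.4 kcal/mol above the start in electronic energy and a free energy barrier of 16.7 kcal/mol at 298 K and one atmosphere (low modes treated after Grimme). The path was traced from one initial conformer. The second minimum sits 5.1 kcal/mol below the first in electronic energy, and in free energy at 298 K the end lies at -4.9 kcal/mol against the start. OrbMol v2 aims to copy ωB97M-V/def2-TZVPD. We also read a barrier of 21.5 kcal/mol in electronic energy for the way back. Only one of the two paths over the top was calculated.

Now we hold the forecast against these values. For the barrier in electronic energy the guess came to 14.0 kcal/mol, 2.4 kcal/mol too low. The guess for end minus start in electronic energy, -5.0 kcal/mol, turned out 0.1 kcal/mol too high. The forecast of 1.43 Å for the axis at the saddle point met the computed value.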